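The methoxymethyl member, `COC[C:5]1=[C:8](F)[C:10](=[O:1])[C:4](=[O:6])[O:2]1`, and the 4-fluorophenyl member, `[O:6]=[C:4]1[O:2][C:5](c2ccc(F)cc2)=[C:8](F)[C:10]1=[O:1]`, are drawn with the same five-membered ring. In each, O2 joins C4 to C5, C5 is double-bonded to C8, C8 bears fluorine, and C10 and C4 are adjacent carbonyl carbons. The two differ only in the group on C5. The step as drawn for the methoxymethyl member is `COC[C:5]1=[C:8](F)[C:10](=[O:1])[C:4](=[O:6])[O:2]1>>COC[C:5]([C:8](F)=[C:10]=[O:1])=[O:2].[C-:4]#[O+:6]`. O2-C4 breaks and C4-C10 breaks, in the same step, in both members. C4 departs with O6 as carbon monoxide, and the ring opens to a ketene that carries a ketone at C5. The varied group therefore sits on an atom that lies in neither breaking bond, next to O2, one end of O2-C4.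

From these structures the forecaster reasoned that the 4-fluorophenyl ring would stabilise the developing ketone and the partial positive character building at C5. It expected the delocalised ring to accommodate the changing charge along the path. The methoxymethyl group was thought to give C5 no delocalisation and to disfavour that positive character mildly through weak withdrawal. The forecaster expected the same aryl ring to stabilise the reactant as well, and it expected that stabilisation to offset part of the gain. The forecaster concluded that the 4-fluorophenyl member would have the lower barrier, and it guessed a gap by which that member would lie below the other.

The level is ωB97M-V/def2-TZVP//B3LYP-D3(BJ)/def2-SVP in the gas phase, the energies are given in electronic energy and a barrier is counted from the reactant at its lowest located minimum, unless something else is named. The blind forecast that the 4-fluorophenyl member would have the lower barrier does not hold: the barrier in electronic energy above the reactant at its lowest located minimum at ωB97M-V/def2-TZVP//B3LYP-D3(BJ)/def2-SVP in the gas phase for the 4-fluorophenyl member, 33.2 kcal/mol, is higher than that for the methoxymethyl member, 28.9 kcal/mol. The blind forecast of 1.5 kcal/mol for the gap by which the 4-fluorophenyl member would lie below the other, both barriers taken in electronic energy above the reactant at its lowest located minimum at ωB97M-V/def2-TZVP//B3LYP-D3(BJ)/def2-SVP in the gas phase, came out 5.8 kcal/mol too large. From one member to the other, the barrier in electronic energy above the reactant at its lowest located minimum at ωB97M-V/def2-TZVP//B3LYP-D3(BJ)/def2-SVP in the gas phase of the methoxymethyl member lies 4.3 kcal/mol below that of the 4-fluorophenyl member. A second pair of barriers comes from the method used for the geometries. The barrier in electronic energy above the reactant at its lowest located minimum at B3LYP-D3(BJ)/def2-SVP in the gas phase for the 4-fluorophenyl member, 35.9 kcal/mol, is higher than that for the methoxymethyl member, 29.6 kcal/mol.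

The transition states come next, one bond at a time. The bond orders are of Wiberg's kind, in the IAO basis, at B3LYP-D3(BJ)/def2-SVP. The group stands on C5, and C5 is bonded to O2. The next bond to ask about is O2-C4. In the optimised structures, O2-C4 at the transition state of the 4-fluorophenyl member, 2.24 Å, is longer than that bond at the transition state of the methoxymethyl member, 2.20 Å. Bond order gives a second view of this bond. The share of its change in bond order that O2-C4 has made at the transition state of the 4-fluorophenyl member, 85%, and that at the transition state of the methoxymethyl member, 84%, are about the same.

Then comes C4-C10, the bond that joins the departing carbon to the rest of the ring. At the computed saddle points, C4-C10 at the transition state of the methoxymethyl member, 2.16 Å, is shorter than that bond at the transition state of the 4-fluorophenyl member, 2.25 Å. The share of its change in bond order that C4-C10 has made at the transition state of the methoxymethyl member, 66%, is smaller than that at the transition state of the 4-fluorophenyl member, 73%. Within the methoxymethyl member, the two breaking bonds can be set against each other. At the transition state of the methoxymethyl member, O2-C4 is further along than C4-C10.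

Two questions remain: where the saddle point stands on the path, and where the step ends. The transition state is late in both members. The reaction energy in electronic energy between the separate, relaxed molecules of the two sides at ωB97M-V/def2-TZVP//B3LYP-D3(BJ)/def2-SVP in the gas phase for the methoxymethyl member, 16.8 kcal/mol, is lower than that for the 4-fluorophenyl member, 23.2 kcal/mol.

Does the C4-C10 distance at the transition state go along with the barrier here?

In this pair the lower barrier in electronic energy above the reactant at its lowest located minimum at ωB97M-V/def2-TZVP//B3LYP-D3(BJ)/def2-SVP in the gas phase goes with the shorter C4-C10 distance at the transition state.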